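On seeing `C/C=C(\N)NC#N` beside `[H]/N=C(\N)C(C)C#N`, the forecaster thought of a cyano group that wanders from nitrogen to carbon within one molecule. The labelled reaction is `C/[CH:1]=[C:3](\N)[NH:8][C:5]#N>>[H]/[N:8]=[C:3](\N)[CH:1](C)[C:5]#N`. The cyano carbon C5 sits on N8 in the reactant and on C1 in the product. C1-C5 forms and N8-C5 breaks. As drawn, N8-C3 rises to a double bond and C3-C1 drops to a single bond. The atoms C1, C3, N8 and C5 are the ones that must come within reach of one another.

How high should the barrier be? The forecaster reasoned that the nitrogen lone pairs push electron density onto C1 and that C5 is the electrophilic partner. It reasoned that this push would point toward the product. The forecaster argued that a four-centre arrangement would have poor orbital overlap and would carry a penalty. It thought that the migrating cyano group could take up charge and would relieve that penalty only in part. The amino group on C3 was expected to bring the barrier down somewhat. A high barrier was therefore expected.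

What should the saddle point look like? The forecaster pictured C5 bound partly to both C1 and N8. It expected N8-C5 to be stretched beyond a single bond while C1-C5 would still be long. The two partial bonds were expected to be of comparable length. The forecaster judged that the product would be the more stable end and that the saddle would nevertheless sit neither early nor late. Its guess for the position was central.

Now the geometry. At the saddle point the reacting atoms form a ring of four atoms, and the optimised structure has a single imaginary frequency of 503i cm-1. The new bond comes out as C1-C5 measuring 1.88 Å at the transition state, against C1-C5 measuring 1.47 Å at the product end of the path. The blind forecast of 2.05 Å for C1-C5 at the transition state was 0.17 Å too long.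

The other bond of C5 is the next question. It starts as N8-C5 measuring 1.33 Å at the reactant end of the path, and the saddle point shows N8-C5 measuring 1.47 Å at the transition state. On this distance, the forecast of 1.95 Å for N8-C5 was 0.48 Å too long.

Which of the two bonds moves in the imaginary mode? Of the stretching of the two forming and breaking bonds in the imaginary mode, C1-C5 makes up 80%. Of the stretching of the two forming and breaking bonds in the imaginary mode, N8-C5 makes up 20%.

How far have the bonds come? A word on terms: by bond order is meant the Wiberg bond order in the IAO basis, by charge the IAO charge, at B3LYP-D3(BJ)/def2-SVP. The analysis shows C1-C5 with a bond order of 0.53 at the transition state and N8-C5 with a bond order of 0.88. C1-C5 has covered 51% of the way to its product bond order, and N8-C5 has covered 26% of the way to its product bond order. The two bonds of the backbone appear as N8-C3 with a bond order of 1.37 and C3-C1 with a bond order of 1.12. The two forming and breaking bonds have made 39% of their change in bond order on average. As to where the saddle point lies, the blind forecast that the transition state would be central does not hold: the transition state is early.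

What remains is the energy. For what comes next, the level is ωB97M-V/def2-TZVP//B3LYP-D3(BJ)/def2-SVP in the gas phase and the energies are given in electronic energy, unless something else is named; a barrier is counted from the minimum at the reactant end of the path. The path runs in one stage. Between its ends the calculation finds a reaction energy in electronic energy between the minima at the two ends of the path at ωB97M-V/def2-TZVP//B3LYP-D3(BJ)/def2-SVP in the gas phase that comes to -12.8 kcal/mol. The climb to the four-membered saddle point comes out as a 50.3 kcal/mol barrier in electronic energy above the minimum at the reactant end of the path at ωB97M-V/def2-TZVP//B3LYP-D3(BJ)/def2-SVP in the gas phase. The blind forecast of 38.0 kcal/mol for the barrier in electronic energy above the minimum at the reactant end of the path at ωB97M-V/def2-TZVP//B3LYP-D3(BJ)/def2-SVP in the gas phase was 12.3 kcal/mol too low.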